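We start at the reactant end of the path, with both molecules whole on the board: `[CH:8]#[N+:2][CH2-:1].C[C:5](C)=[CH:6]C1CC1>>C[C:5]1(C)[CH:8]=[N:2][CH2:1][C@@H:6]1C1CC1`. As drawn, from left to right, this step is a 1,3-dipolar cycloaddition of a nitrile ylide to an alkene.

Let us go through the left-hand side atom by atom. In `[CH:8]#[N+:2][CH2-:1]`, C8 carries one hydrogen and is triply bonded to N2. N2 bears the formal positive charge, and C1, a methylene end, bears the formal negative charge. In `C[C:5](C)=[CH:6]C1CC1`, a double bond joins C5 and C6. C5 carries two methyl groups, while C6 carries one hydrogen and a cyclopropyl ring.

Now the right-hand side, `C[C:5]1(C)[CH:8]=[N:2][CH2:1][C@@H:6]1C1CC1`. Two bonds form here: C8-C5 and C1-C6. C5-C6 drops to a single bond, and C8-N2 drops from a triple to a double bond. The two outer carbons of the ylide are now tied to the two alkene carbons, so a ring closes. The drawn product holds a ring of five atoms, and the cyclopropyl ring stays whole as a substituent on it.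

Two matters stay open on our board: where the transition state lies, and how the two new bonds share the path. We need our conventions for both. For the energies, unless something else is named, an energy here is an electronic energy at B3LYP-D3(BJ)/def2-SVP in the gas phase and a barrier is counted from the complex of the two partners. For the bonds, the bond orders are of Wiberg's kind, in the IAO basis and the charges are IAO charges.

Where on the path does the transition state lie? The transition state comes at 31% of the stretch of the path in which the bonds change. We mark C8-C5 and C1-C6 there on the board: 31% into the stretch of the path in which the bonds change, the electronic energy at B3LYP-D3(BJ)/def2-SVP in the gas phase stands at 13.7 kcal/mol above the complex of the two partners; C8-C5 is 2.40 Å long (bond order 0.24), C1-C6 is 2.45 Å long (0.25). In the calculation, the climb to this saddle point comes out as a 13.7 kcal/mol barrier above the complex of the two partners, in electronic energy at B3LYP-D3(BJ)/def2-SVP in the gas phase. Beside it stands a 15.4 kcal/mol barrier above the complex of the two partners, in electronic energy at ωB97M-V/def2-TZVP//B3LYP-D3(BJ)/def2-SVP in the gas phase.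

How far have the two forming bonds come at this saddle point? The two forming bonds have made 25% of their change in bond order at the transition state, on average: by that measure (under 40% early, over 60% late) it is early; where it lies on the way, in per cent of the stretch, is another measure. Which of the two has come further there? At the transition state, C1-C6 and C8-C5 are about equally far along.

Do C8-C5 and C1-C6 change one after the other, or side by side? Along the path C1-C6 and C8-C5 change together. At which place on the stretch does each of them reach the middle of its change? C8-C5 reaches half of its change at 50% of the stretch of the path in which the bonds change, and C1-C6 reaches half of its change at 48% of that stretch. The path has a single stage.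

We turn to C8-C5 and C1-C6 once more, with C5 and C6 each bound to a new partner: 97% into the stretch of the path in which the bonds change, the electronic energy at B3LYP-D3(BJ)/def2-SVP in the gas phase stands at 45.7 kcal/mol below the complex of the two partners; C8-C5 is 1.68 Å long (bond order 0.91), C1-C6 is 1.75 Å long (0.92). At 97% of that stretch the path is not yet at its end: the energy there lies 15.6 kcal/mol above the minimum at the product end of the path. The calculation finds a reaction energy that comes to -61.3 kcal/mol between the minima at the two ends of the path, in electronic energy at B3LYP-D3(BJ)/def2-SVP in the gas phase. With the geometries unchanged, a better level, ωB97M-V/def2-TZVP, gives this step a reaction energy of -69.8 kcal/mol.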